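`Cl[C:4]([CH:2]=[CH2:3])=[CH2:7].CN(C)C(=O)C[CH:6]=[O:8]`

On the drawn structures a chlorine sits on C4, which is joined to the methylene end C7 and to C2, and C2 carries the methylene end C3. In the other molecule the aldehyde carbon C6, double-bonded to O8, bears a methylene group that links it to a dimethylamide group. The step as drawn is `Cl[C:4]([CH:2]=[CH2:3])=[CH2:7].CN(C)C(=O)C[CH:6]=[O:8]>>CN(C)C(=O)C[C@@H:6]1[CH2:7][C:4](Cl)=[CH:2][CH2:3][O:8]1`. The product holds a six-membered ring made of C6, C7, C4, C2, C3 and O8, with the chlorine on C4. Two bonds form, C7-C6 and C3-O8. C7-C4, C2-C3 and C6-O8 drop to single bonds, and C4-C2 rises to a double bond. The step drawn here, read from left to right, is a hetero-Diels-Alder reaction of a diene with a heterodienophile. The saddle point discussed here is endo, and its reacting atoms form a ring of six atoms.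

The forecaster reasoned that the dimethylamide group stands one carbon away from the carbonyl and would offer only a weak inductive pull. It reasoned that the chlorine would act as a mild deactivator overall. The forecaster concluded that the step should be sluggish. On the energy balance, the forecaster reasoned that trading two pi bonds for two sigma bonds would pay, and that the new carbon-oxygen sigma bond would hold the gain back, mistaking it for a relatively weak bond when it is about as strong as a carbon-carbon sigma bond.

How high is the barrier, and what does the word mean here? For what follows, unless something else is named, an energy here is an electronic energy at ωB97M-V/def2-TZVP on geometries from B3LYP-D3(BJ)/def2-SVP in the gas phase and a barrier is counted from the separated molecules. The calculation gives a 21.4 kcal/mol barrier in electronic energy above the separated molecules at ωB97M-V/def2-TZVP//B3LYP-D3(BJ)/def2-SVP in the gas phase. The blind forecast of 25.0 kcal/mol for the barrier in electronic energy above the separated molecules at ωB97M-V/def2-TZVP//B3LYP-D3(BJ)/def2-SVP in the gas phase was 3.6 kcal/mol too high.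

The same saddle point can be quoted in other kinds of energy, all from the same zero. Zero-point energy comes next, with a 23.2 kcal/mol barrier in electronic energy with zero-point energy above the separated molecules at ωB97M-V/def2-TZVP//B3LYP-D3(BJ)/def2-SVP in the gas phase. Enthalpy then gives a 22.3 kcal/mol barrier in enthalpy above the separated molecules at ωB97M-V/def2-TZVP//B3LYP-D3(BJ)/def2-SVP in the gas phase. The harmonic free energy comes out as a 37.2 kcal/mol barrier in free energy (harmonic, 1 atm) above the separated molecules at ωB97M-V/def2-TZVP//B3LYP-D3(BJ)/def2-SVP in the gas phase. The treatment of the low modes after Grimme gives a 37.8 kcal/mol barrier in free energy (low modes after Grimme, 1 atm) above the separated molecules at ωB97M-V/def2-TZVP//B3LYP-D3(BJ)/def2-SVP in the gas phase.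

The standard state of a free energy fixes the concentration or pressure to which every species is referred, and for dissolved species that reference is a molar concentration in place of a gas pressure. The harmonic treatment on this footing gives a 35.3 kcal/mol barrier in free energy (harmonic, 1 M) above the separated molecules at ωB97M-V/def2-TZVP//B3LYP-D3(BJ)/def2-SVP in the gas phase. The Grimme treatment on the same footing gives a 35.9 kcal/mol barrier in free energy (low modes after Grimme, 1 M) above the separated molecules at ωB97M-V/def2-TZVP//B3LYP-D3(BJ)/def2-SVP in the gas phase.

The count can also start elsewhere, at the complex that the two partners form. From this zero the saddle point stands at a 27.1 kcal/mol barrier in electronic energy above the complex of the two partners at ωB97M-V/def2-TZVP//B3LYP-D3(BJ)/def2-SVP in the gas phase. The free-energy counterpart is a 30.2 kcal/mol barrier in free energy (low modes after Grimme, 1 atm) above the complex of the two partners at ωB97M-V/def2-TZVP//B3LYP-D3(BJ)/def2-SVP in the gas phase. How far apart the two zeros lie is a question of its own. Counted from the complex of the two partners the barrier in electronic energy at B3LYP-D3(BJ)/def2-SVP in the gas phase is 8.3 kcal/mol higher than counted from the separated molecules. The depth of the complex is no sharp number here: in a double-zeta basis close partners borrow each other's basis functions, and that lowers both the complex and the transition state by a few kcal/mol against the separated molecules.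

Where does the step lead? The path ends with a reaction energy that comes to -22.1 kcal/mol in electronic energy between the minima at the two ends of the path at ωB97M-V/def2-TZVP//B3LYP-D3(BJ)/def2-SVP in the gas phase. The calculation also holds a reaction energy that comes to -19.5 kcal/mol in electronic energy between the minima at the two ends of the path at B3LYP-D3(BJ)/def2-SVP in the gas phase. The step has a reaction energy that comes to -30.0 kcal/mol in electronic energy between the separate, relaxed molecules of the two sides at ωB97M-V/def2-TZVP//B3LYP-D3(BJ)/def2-SVP in the gas phase. The blind forecast of -15.0 kcal/mol for the reaction energy in electronic energy between the separate, relaxed molecules of the two sides at ωB97M-V/def2-TZVP//B3LYP-D3(BJ)/def2-SVP in the gas phase was 15.0 kcal/mol too high.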